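`C[C:4](=[CH2:8])[C-:3](c1cc(F)cc(F)c1)[N+:9](C)=[CH2:7]>>C[C:4]1=[C:3](c2cc(F)cc(F)c2)[N:9](C)[CH2:7][CH2:8]1`

`CCC[C-:3]([C:4](C)=[CH2:8])[N+:9](C)=[CH2:7]>>CCC[C:3]1=[C:4](C)[CH2:8][CH2:7][N:9]1C`

Each of the two reactions drawn here, read from left to right, is a 1,5-electrocyclisation of a C-vinyl azomethine ylide.

The 3,5-difluorophenyl member and the propyl member are built on one chain of five atoms: C7, N9, C3, C4 and C8. C7 is a methylene end, doubly bonded to N9, which bears a methyl group and the formal positive charge. C3 is bonded to N9 and to C4, and bears the formal negative charge. C4 carries a methyl group and is doubly bonded to C8, the second methylene end.

In both reactions one bond forms, C7-C8, joining the two ends of the chain, and no bond breaks as drawn. N9-C7 drops to a single bond, C4-C8 drops to a single bond, and C3-C4 rises to a double bond.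

The one group that is changed sits on C3. In the 3,5-difluorophenyl member it is a benzene ring, attached through a ring carbon, with its two fluorines meta to that carbon. In the propyl member it is a straight chain of three carbons, attached through its terminal carbon. C3 is neither end of the new bond: it lies two bonds from C7 and two bonds from C8, and it stands next to both N9 and C4.

Each product is a neutral five-membered ring of N9, C7, C8, C4 and C3, with methyl groups on N9 and C4 and the changed group on C3.

Electronic energy and the level B3LYP-D3(BJ)/def2-SVP apply to every barrier here; both media use one set of geometries, optimised in the gas phase; for either member a barrier is the height above the reactant at its lowest located minimum; which barrier is the lower is said only for gaps over 1.0 kcal/mol.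

In the gas phase one finds a barrier of 11.2 kcal/mol for the 3,5-difluorophenyl member and of 8.8 kcal/mol for the propyl member; the gap is 2.4 kcal/mol, and the lower barrier is the propyl member's.

In a conductor-like polarizable continuum model of acetonitrile, the 3,5-difluorophenyl member has a barrier of 11.4 kcal/mol and the propyl member one of 7.8 kcal/mol; the gap is 3.6 kcal/mol, and the lower barrier is the propyl member's.

From the gas phase to the conductor-like model of acetonitrile the 3,5-difluorophenyl member's barrier moves by +0.2 kcal/mol and the propyl member's by -1.0 kcal/mol: the gap (the propyl member's barrier less the 3,5-difluorophenyl member's) goes from -2.4 kcal/mol to -3.6 kcal/mol and so moves by 1.2 kcal/mol.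

For the 154 pairs counted in this class, which 112 reactions make up, the median size of a barrier's move is 0.3 kcal/mol, that of a gap's move 0.3 kcal/mol; 0.8 kcal/mol or less is the move of eight gaps in ten; taken over the 79 pairs whose gap is called in the gas phase: the same order in the conductor-like model of acetonitrile in 61, the other order in none, too close to call in 18; the class's count takes in this pair too.

Where a further pair of the class comes in, carry the gap over from the gas phase to the conductor-like model of acetonitrile unchanged and allow 0.8 kcal/mol, which covers eight cases of ten; a barrier's own median move, 0.3 kcal/mol, does not exceed a gap's 0.3 kcal/mol; none of these numbers says how accurate the continuum model is.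

With 1.2 kcal/mol, the move of this pair's gap lies beyond the allowance of 0.8 kcal/mol; the propyl member has the lower barrier in the gas phase and in the conductor-like model of acetonitrile alike: the order holds.

How often such an estimate holds was counted on some computed cases of the class; for further cases it may hold less often.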